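On one side of the reactant `CCc1cc[c:4](-[c:2]2[n:8][o:7][c:1](=O)[o:9]2)cc1` stands a benzene ring with an ethyl group para to C4; on the other, bonded to C4 through C2, stands a dioxazolone ring of five members. The step as drawn is `CCc1cc[c:4](-[c:2]2[n:8][o:7][c:1](=O)[o:9]2)cc1>>CCc1cc[c:4]([N:8]=[C:2]=[O:9])cc1.O=[C:1]=[O:7]`. As drawn, from left to right, this step is a loss of carbon dioxide from a dioxazolone to an isocyanate (the Lossen type).

C2 bears the aryl carbon C4 and has N8 and O9 as its ring neighbours. C1 is the carbonyl carbon of the ring, with O7 and O9 as its ring neighbours and an unlabelled oxygen outside the ring. N8 is joined to O7, and it carries no substituent beyond its two ring neighbours. No hydrogen stands on any of these six atoms; the nearest carbons bearing hydrogen are the two ring positions next to C4. The ethyl group stands on none of the reacting atoms.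

Three bonds of the reactant break. C4-C2 is lost, which frees the aryl group from the dioxazolone ring. N8-O7 breaks and C1-O9 breaks, which opens that ring at two places and divides it into one fragment of C2, N8 and O9 and another of C1, O7 and the carbonyl oxygen. One bond forms: C4-N8 is the new bond, and it places the aryl group on nitrogen. C2-O9 rises to a double bond, and O7-C1 rises to a double bond. The products are the isocyanate `CCc1cc[c:4]([N:8]=[C:2]=[O:9])cc1`, in which C2 stands between N8 and O9 and bears no carbon group, and `O=[C:1]=[O:7]`, in which C1 holds O7 and the oxygen it carried outside the ring.

Barriers from the reactant at its lowest located minimum, in electronic energy, in the gas phase, on geometries optimised at B3LYP-D3(BJ)/def2-SVP. 42.3 kcal/mol at B3LYP/def2-SVP, 42.0 kcal/mol at B3LYP-D3(BJ)/def2-SVP: this step's barrier moves by -0.3 kcal/mol between the two. The 132 steps of its class computed alike show -0.3 kcal/mol in the median for that change, eight of ten between -0.5 kcal/mol and -0.1 kcal/mol: this step lies inside that span. Add the class's median to a barrier at B3LYP/def2-SVP: in eight of ten or more of these steps the sum lay within 0.2 kcal/mol of the barrier at B3LYP-D3(BJ)/def2-SVP; on a next step of the class allow for as much. Tried on this step: 42.0 kcal/mol expected, 42.0 kcal/mol found at B3LYP-D3(BJ)/def2-SVP: off by 0.0 kcal/mol, inside the allowance.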